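Everything at the reacting atoms can be read off the drawing: `C[N+:5]([C-:6](C1OCCO1)[CH:3]=[CH2:4])=[CH2:9]>>C[N:5]1[C:6](C2OCCO2)=[CH:3][CH2:4][CH2:9]1`. The step drawn here, read from left to right, is a 1,5-electrocyclisation of a C-vinyl azomethine ylide.

In the reactant, N5 carries the formal positive charge and three groups: a methyl group, a double bond to the methylene end C9, and a single bond to C6. C6 carries the formal negative charge and bears no hydrogen. One substituent on C6 is a dioxolane ring, attached through the ring carbon between the two oxygens; that carbon bears one hydrogen. The other substituent is the vinyl group: C3, with one hydrogen, double-bonded to the methylene end C4. The atoms run in an open chain from C9 through N5, C6 and C3 to C4, with a methylene group at each end. The methyl group and the dioxolane ring are bystanders, and neither has a bond that changes in this step.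

One bond forms: C9-C4, between the two methylene ends. The other three changes are changes of order. C3-C4 drops to a single bond. N5-C9 drops to a single bond. C6-C3 rises to a double bond. Reactant and product hold the same atoms.

The product is neutral and has a new five-membered ring made up of N5, C6, C3, C4 and C9. N5 now has three single bonds, one of them to the methyl group. C6 bears the dioxolane ring and shares the one double bond of the new ring with C3, while C4 and C9 are now ring methylene groups.

On geometries from B3LYP-D3(BJ)/def2-SVP throughout: electronic energies in the gas phase, with barriers from the reactant at its lowest located minimum. Between B3LYP-D3(BJ)/def2-SVP and B3LYP-D3(BJ)/def2-TZVP this step's barrier moves by +0.6 kcal/mol: from 9.9 kcal/mol to 10.5 kcal/mol. Its class, 93 steps computed alike, has a median of +0.5 kcal/mol for that change, with eight of ten from +0.3 kcal/mol to +1.0 kcal/mol: this step lies inside that span. A small median move, +0.5 kcal/mol: what counts on a next step of this class computed alike is the allowance, 0.5 kcal/mol around the barrier at B3LYP-D3(BJ)/def2-SVP with the median added: it held in eight of ten or more of these steps. This step's own sum, 10.4 kcal/mol, misses its barrier at B3LYP-D3(BJ)/def2-TZVP by 0.1 kcal/mol: within the allowance; taken as it is, the barrier at B3LYP-D3(BJ)/def2-SVP misses that at B3LYP-D3(BJ)/def2-TZVP by 0.6 kcal/mol; this step is itself among the 93 steps counted.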